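`CCC[NH2+:2][BH3-:9].C[CH:4]=[O:5]`

What happens to this hydrogen transfer when the hydrogen on C4 of the carbonyl partner is replaced by a methyl group?

Start with what stays the same. In both reactions the molecule `[BH3-][NH2+]CCC` hands two hydrogens to a carbonyl compound. Drawn with labels for the methyl member, the reaction is `CCC[NH2+:2][BH3-:9].C[CH:4]=[O:5]>>CCC[NH:2][BH2:9].C[CH2:4][OH:5]`. H2 leaves N2 and ends on O5, while H9 leaves B9 and ends on C4. H2-O5 and H9-C4 form, H2-N2 and B9-H9 break, and C4-O5 drops to a single bond, all in the same step.

The one difference is the group on C4, as you see in `C[CH:4]=[O:5]` and `[CH2:4]=[O:5]`. C4 gains a bond in this step, which places the change directly on a reacting atom. That leaves some open questions. How high is the barrier with each group? What happens at the transition state to H9-C4, the bond forming at the changed atom? What happens at O5, its neighbour? Where does the step end?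

Take the barrier now. Barriers are counted from the separated molecules; unless something else is named they are given in electronic energy, in the gas phase, at ωB97M-V/def2-TZVP//B3LYP-D3(BJ)/def2-SVP. From the hydrogen member to the methyl member the barrier in electronic energy above the separated molecules at ωB97M-V/def2-TZVP//B3LYP-D3(BJ)/def2-SVP in the gas phase goes up by 3.3 kcal/mol, from 3.3 kcal/mol to 6.6 kcal/mol.

Next, look at the two transition states. Bond orders are Wiberg bond orders in the IAO basis, at B3LYP-D3(BJ)/def2-SVP. The transition state is early in both members. The optimised structures show lengths of 1.39 Å for H2-O5 and 1.38 Å for H9-C4 and 1.13 Å for H2-N2 and 1.38 Å for B9-H9 at the transition state of the hydrogen member. For the other member they show lengths of 1.35 Å for H2-O5 and 1.37 Å for H9-C4 and 1.15 Å for H2-N2 and 1.38 Å for B9-H9 at the transition state of the methyl member. Begin with H9-C4, the bond at the changed atom, and take the bonds to B9 and N2 beside it: the two members are about the same in the H9-C4 distance, the H2-N2 distance, the B9-H9 distance, the mean share of their change in bond order that the four forming and breaking bonds have made and the synchronicity, all at the transition state. Then turn to O5 and its new bond: H2-O5 at the transition state of the methyl member, 1.35 Å, is shorter than that bond at the transition state of the hydrogen member, 1.39 Å.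

Inside each member, how do the bonds stand against one another? H9-C4 is further along than H2-O5 at the transition state of the hydrogen member, and H2-O5 and H2-N2 are about equally far along at the transition state of the hydrogen member. At the transition state of the methyl member, H2-O5 is less advanced than H9-C4, and H2-O5 and H2-N2 are about equally far along at the transition state of the methyl member.

Now the end of the step. The reaction energy in electronic energy between the separate, relaxed molecules of the two sides at ωB97M-V/def2-TZVP//B3LYP-D3(BJ)/def2-SVP in the gas phase for the hydrogen member, -26.4 kcal/mol, is lower than that for the methyl member, -20.6 kcal/mol.

Finally, the barrier in electronic energy above the separated molecules at B3LYP-D3(BJ)/def2-SVP in the gas phase for the methyl member, -0.5 kcal/mol, is higher than that for the hydrogen member, -3.9 kcal/mol.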